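Two bonds have to break in `C=CC[C@H]1C[C@@H:6]2[CH:8]=[CH:5][C@@:1]1(C(=O)OC)[C:4](=O)[O:2]2>>C=CC[C@H]1C[CH:6]=[CH:8][CH:5]=[C:1]1C(=O)OC.O=[C:4]=[O:2]`: C1-C4 and C6-O2. No new bond joins two atoms that are unbonded in the reactant. The reactant `C=CC[C@H]1C[C@@H:6]2[CH:8]=[CH:5][C@@:1]1(C(=O)OC)[C:4](=O)[O:2]2` holds a six-membered carbon ring spanned by a two-atom lactone bridge. C1 carries the ester group and is bonded to C4, the carbonyl carbon of the bridge, and O2 ties C4 to C6. The allyl group stands on the ring carbon next to C1. In the drawn products, C1-C5 rises to a double bond and C8-C6 rises to a double bond, while C5-C8 drops to a single bond. O2-C4 rises to a double bond as the bridge leaves. The step drawn here, read from left to right, is a retro-Diels-Alder loss of carbon dioxide from the bicyclic adduct of a 2-pyrone and an alkene.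

How high is the barrier of this step, and from which point is it counted? How far does the number move when the geometries stay and the level of theory changes? How far does it move in a continuum solvent? One molecule enters the step, so no complex of two partners stands at its start. The level is ωB97M-V/def2-TZVP//B3LYP-D3(BJ)/def2-SVP in the gas phase and the energies are given in electronic energy, unless something else is named; a barrier is counted from the reactant at its lowest located minimum.

The calculation finds a barrier in electronic energy above the reactant at its lowest located minimum at ωB97M-V/def2-TZVP//B3LYP-D3(BJ)/def2-SVP in the gas phase that comes to 35.6 kcal/mol. The minimum at the reactant end of the path is a starting point of its own, and counting from it yields a barrier in electronic energy above the minimum at the reactant end of the path at ωB97M-V/def2-TZVP//B3LYP-D3(BJ)/def2-SVP in the gas phase that comes to 35.6 kcal/mol.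

The level of theory comes next. Keeping the structures of the saddle point and of the minima on both sides as B3LYP-D3(BJ)/def2-SVP gave them, the barrier in electronic energy above the reactant at its lowest located minimum in the gas phase is 28.6 kcal/mol at B3LYP-D3(BJ)/def2-SVP, 28.8 kcal/mol at B3LYP/6-31G(d), 37.5 kcal/mol at M06-2X/6-31G(d) and 35.6 kcal/mol at ωB97M-V/def2-TZVP. The reference for a shift is the level that produced the geometries. Going from B3LYP-D3(BJ)/def2-SVP to B3LYP/6-31G(d)//B3LYP-D3(BJ)/def2-SVP, in electronic energy in the gas phase, moves the barrier, counted from the reactant at its lowest located minimum, by 0.2 kcal/mol, which counts as about the same. In the second comparison, going from B3LYP-D3(BJ)/def2-SVP to M06-2X/6-31G(d)//B3LYP-D3(BJ)/def2-SVP, in electronic energy in the gas phase, raises the barrier, counted from the reactant at its lowest located minimum, by 8.9 kcal/mol.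

The surrounding medium is the last variable, and each solvent appears in two continuum models. For the one solvent, going from the gas phase to a conductor-like polarizable continuum model of acetonitrile at B3LYP-D3(BJ)/def2-SVP, in electronic energy, lowers the barrier, counted from the reactant at its lowest located minimum, by 1.7 kcal/mol. Its second model gives this result: going from the gas phase to the SMD (solvation model based on density) continuum model of acetonitrile at B3LYP-D3(BJ)/def2-SVP, in electronic energy, lowers the barrier, counted from the reactant at its lowest located minimum, by 1.4 kcal/mol. For the other solvent, going from the gas phase to a conductor-like polarizable continuum model of toluene at B3LYP-D3(BJ)/def2-SVP, in electronic energy, moves the barrier, counted from the reactant at its lowest located minimum, by 0.8 kcal/mol, which counts as about the same. Its second model completes the series: going from the gas phase to the SMD (solvation model based on density) continuum model of toluene at B3LYP-D3(BJ)/def2-SVP, in electronic energy, moves the barrier, counted from the reactant at its lowest located minimum, by 0.6 kcal/mol, which counts as about the same.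

The path ends at the ring `C=CC[C@H]1CC=CC=C1C(=O)OC` and the small molecule `O=C=O`. The step has a reaction energy of -9.2 kcal/mol in electronic energy between the minima at the two ends of the path at ωB97M-V/def2-TZVP//B3LYP-D3(BJ)/def2-SVP in the gas phase. The geometry's own level gives a reaction energy of -13.9 kcal/mol in electronic energy between the minima at the two ends of the path at B3LYP-D3(BJ)/def2-SVP in the gas phase.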